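`F[C:5](CCCC/[CH:4]=[CH:6]/[CH:7]=[CH2:9])=[CH2:1]`

C5 carries a fluorine and the four-carbon tether, and its double-bond partner C1 is a bare methylene end. The tether ends at C4, a carbon that bears one hydrogen and belongs to a conjugated pair of double bonds, C4-C6 and C7-C9; C9 is a methylene end as well. The step as drawn is `F[C:5](CCCC/[CH:4]=[CH:6]/[CH:7]=[CH2:9])=[CH2:1]>>F[C@:5]12CCCC[C@H:4]1[CH:6]=[CH:7][CH2:9][CH2:1]2`.

As drawn, from left to right, this step is an intramolecular Diels-Alder reaction.

Two bonds form, C9-C1 and C4-C5. C1-C5, C4-C6 and C7-C9 each drop to a single bond, and C7-C6 rises to a double bond. The product holds two fused six-membered rings, with the fluorine on a ring-fusion carbon.

From the structures alone, the forecaster reasoned that neither partner had a strong activating group. It judged the fluorine on C5 to be only weakly polarizing. The cis fusion and the new tetrasubstituted carbon at C5 should add to the cost, and the barrier should lie somewhat above that of the unsubstituted parent. The forecaster argued that the two unsubstituted methylene ends could meet with little penalty, so C9-C1 should change before C4-C5. The forecaster reasoned that the electronic bias would be weak, so the transition state should be central, and the bonds should change in one stage.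

Turning to the calculated path, unless something else is named, barriers are counted from the minimum at the reactant end of the path and given in electronic energy, in the gas phase, at B3LYP-D3(BJ)/def2-SVP. In what follows, by bond order is meant the Wiberg bond order in the IAO basis, by charge the IAO charge.

For the carbon pairs C9-C1 and C4-C5, at 26% of the stretch of the path in which the bonds change, the electronic energy at B3LYP-D3(BJ)/def2-SVP in the gas phase is 14.2 kcal/mol above the minimum at the reactant end of the path, with C9-C1 at 2.41 Å (bond order 0.17), C4-C5 at 2.49 Å (0.13).

Where on the path does the transition state lie? The transition state is reached at 43% of the stretch of the path in which the bonds change. As to its position, the blind forecast that the transition state would be central does not hold: judged by how far the bond changes have come at the transition state, 34% on average (under 40% early, over 60% late), the transition state is early; the per cent of the stretch says where it lies on the way, which is another measure.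

How high does it stand? The calculation gives a barrier that comes to 23.0 kcal/mol above the minimum at the reactant end of the path, in electronic energy at ωB97M-V/def2-TZVP//B3LYP-D3(BJ)/def2-SVP in the gas phase. On the geometry's own profile the saddle point has a barrier that comes to 17.4 kcal/mol above the minimum at the reactant end of the path, in electronic energy at B3LYP-D3(BJ)/def2-SVP in the gas phase. On the height, the blind forecast of 27.0 kcal/mol for the barrier in electronic energy above the minimum at the reactant end of the path at B3LYP-D3(BJ)/def2-SVP in the gas phase was 9.6 kcal/mol too high.

Concerning the sequence of the two new bonds, the blind forecast that C9-C1 would change before C4-C5 along the path has the numbers leaning in its favour: they put C9-C1 ahead, though not by enough on every measure for a firm call. The forecast that the path would run in one stage holds: along the path the bonds change in one stage.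

For C9-C1 and C4-C5 once more, at 97% of the stretch of the path in which the bonds change, the electronic energy at B3LYP-D3(BJ)/def2-SVP in the gas phase is 29.0 kcal/mol below the minimum at the reactant end of the path, with C9-C1 at 1.66 Å (bond order 0.97), C4-C5 at 1.77 Å (0.87). The point at 97% of that stretch is not the path's end: its energy stands 13.9 kcal/mol above the minimum at the product end of the path. The calculation finds a reaction energy of -42.9 kcal/mol between the minima at the two ends of the path, in electronic energy at B3LYP-D3(BJ)/def2-SVP in the gas phase.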